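`Br[c:4]1[cH:8][cH:2]o[cH:3]1.CC(=O)[C:5](C)=[CH2:7]`

On seeing the two structures, the forecaster thought of a cycloaddition in a single passage. It reasoned that the furan ring would serve as the four-carbon unit through C2 and C3. The terminal alkene of the enone was expected to answer through C5 and C7.

What has to be known before any length can be guessed? The forecaster reasoned that C7 would bond most readily to C2, since C7 is the unsubstituted end of the enone and was thought to be made electron-poor by the carbonyl group. The contact between C2 and C7 was therefore expected to be the short one. The forecaster argued that C5 would be slow to pyramidalize, because it carries both the acetyl group and a methyl group and becomes a quaternary centre. The bromine on C4 was thought to add further bulk next to C3, so the contact between C3 and C5 was expected to stay long. On the height of the barrier, the forecaster reasoned that bromine would draw electron density from the four-carbon unit and that the furan ring would have to surrender its stabilization. The climb was thus expected to exceed that of an open-chain diene, and the reaction was expected to release only a limited amount of energy. From that, the forecaster concluded that the transition state would be central, with a pronounced difference between the two forming bonds.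

Now to the calculation, and names come before numbers: partner A is `Br[c:4]1[cH:8][cH:2]o[cH:3]1`, which bears C2, C3, C4 and C8, and partner B is `[CH2:7]=[C:5](C)C(C)=O`, which bears C5 and C7. The drawn structures show that C2-C7 forms and C3-C5 forms, which closes a new six-membered carbon ring bridged by the oxygen.

How close are the reacting carbons at the saddle point? The optimised structure has C2-C7 at 1.89 Å at the transition state. The forecast of 2.15 Å for C2-C7 is 0.26 Å longer than the calculated value. What of the other contact? There the same geometry shows C3-C5 at 2.54 Å. On this second distance, the forecast of 2.45 Å for C3-C5 is 0.09 Å shorter than the calculated value and counts as a hit.

Distances alone leave open how much bonding each contact carries, and for that a definition is needed: by bond order is meant the Wiberg bond order in the IAO basis, by charge the IAO charge, at B3LYP-D3(BJ)/def2-SVP. With it in hand, the bond order of C2-C7 at the transition state, 0.57, is larger than that of C3-C5, 0.23. How much of the way to the product is that? In the calculation C2-C7 has covered 59% of the way to its product bond order at the transition state, while C3-C5 has covered 25% of the way to its product bond order. Over both contacts, the two forming bonds have made 42% of their change in bond order on average. As to where the saddle point lies on the path, the blind forecast that the transition state would be central holds: this is a central transition state.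

Does the motion across the saddle point involve both contacts? The structure has a single imaginary frequency of 446i cm-1, and of the stretching of the two forming bonds in the imaginary mode, C2-C7 makes up 80%.

Which way does charge move between the two molecules? The frontier orbitals come into it, because the gap from the HOMO of partner A to the LUMO of partner B at B3LYP-D3(BJ)/def2-SVP, 5.0 eV, is smaller than the gap from the HOMO of partner B to the LUMO of partner A at B3LYP-D3(BJ)/def2-SVP, 6.7 eV. At the saddle point itself, partner A has given up 0.15 e of charge at the transition state.

How high, finally, is the climb? A convention has to be fixed beforehand: energies are given in electronic energy at ωB97M-V/def2-TZVP//B3LYP-D3(BJ)/def2-SVP in the gas phase, unless something else is named, and a barrier is counted from the separated molecules. What does it cost to bend each molecule into shape? Computed separately, the electronic distortion energy of partner A at B3LYP-D3(BJ)/def2-SVP in the gas phase, 18.8 kcal/mol, is larger than that of partner B, 15.6 kcal/mol. Set against this cost is an electronic interaction energy of -20.2 kcal/mol between the two distorted partners at the transition state at B3LYP-D3(BJ)/def2-SVP in the gas phase. What lies at the end of the path is a reaction energy in electronic energy between the separate, relaxed molecules of the two sides at ωB97M-V/def2-TZVP//B3LYP-D3(BJ)/def2-SVP in the gas phase that comes to -14.5 kcal/mol. For the climb itself the calculation gives a barrier in electronic energy above the separated molecules at ωB97M-V/def2-TZVP//B3LYP-D3(BJ)/def2-SVP in the gas phase that comes to 19.8 kcal/mol. The blind forecast of 23.0 kcal/mol for the barrier in electronic energy above the separated molecules at ωB97M-V/def2-TZVP//B3LYP-D3(BJ)/def2-SVP in the gas phase lies 3.2 kcal/mol over the calculated value.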